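The forecaster's first thought was that a carbonyl group and an alkene would close a four-membered ring in a ground-state four-centre addition. The forecaster reasoned that such a closure is electronically disfavoured. It reasoned that the barrier should therefore stand above that of an allowed six-electron cycloaddition.

For my own reference, the structures. The reactants are `O[CH:4]=[O:8]` and `C[C:6](C)=[CH2:7]`, and the product is the oxetane `C[C:6]1(C)[C@H:4](O)[O:8][CH2:7]1`. C6 carries the two methyl groups and C7 is the methylene end of the alkene. C4 is the carbonyl carbon and bears the hydroxyl group; O8 is the carbonyl oxygen. Between reactants and product C6-C4 forms and C7-O8 forms. C6-C7 drops to a single bond, and C4-O8 drops to a single bond. The four reacting atoms make up the ring at the saddle point.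

On the geometry, the forecaster argued that C6 should be the alkene carbon best able to bear positive charge. The forecaster pictured O8 engaging the methylene carbon while cationic character would build at C6. It reasoned that the carbon-oxygen contact should therefore be tight at the saddle point, and that the carbon-carbon contact should still be wide there. The forecaster thought that the hydroxyl group on C4 would make that carbon a poorer electrophile and push the barrier up, while the methyl groups would compensate in part. On position, the forecaster expected a saddle point that would be neither reactant-like nor product-like.

Now the saddle point itself. The calculation gives lengths of 1.90 Å for C6-C4 and 2.04 Å for C7-O8 at the transition state. A note on definitions: the bond orders are of Wiberg's kind, in the IAO basis and the charges are IAO charges, at B3LYP-D3(BJ)/def2-SVP on the data set's geometries. By that measure the calculation gives a C6-C4 bond order of 0.47 at the transition state and a C7-O8 bond order of 0.36. The two former double bonds show a C6-C7 bond order of 1.25 and a C4-O8 bond order of 1.24. On how far each forming bond has come: C6-C4 stands at 51% of its change in bond order, and C7-O8 stands at 38% of its change in bond order. For the pair: on average the two forming bonds stand at 44% of their change in bond order. The calculation also gives a synchronicity of 0.85 at the transition state. The charges I want to remember are C6 with a charge of -0.07 e at the transition state and C4 with a charge of 0.39 e, next to O8 with a charge of -0.59 e. By this measure the guess of cationic character at C6 does not hold: that carbon is slightly negative at the saddle point.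

Next the energies, with the convention noted once: the level is B3LYP-D3/TZVP in the gas phase and the energies are given in electronic energy, unless something else is named; a barrier is counted from the separate reactants, each as the data set optimised it on its own. The energies are the RGD1 data set's own, at B3LYP-D3/TZVP; the set assigned the saddle point to this reaction with a trained classifier and reports no path followed from it at a DFT level; bond orders and charges are ours, at B3LYP-D3(BJ)/def2-SVP on the data set's geometries. For the forward direction the calculation gives a 56.1 kcal/mol barrier in electronic energy at B3LYP-D3/TZVP in the gas phase (above the separate reactants, each as the data set optimised it on its own). For the balance of the two sides it gives a reaction energy of 9.2 kcal/mol in electronic energy at B3LYP-D3/TZVP in the gas phase (between the molecules of the two sides, each as the data set optimised it on its own). For ring opening, the way back, it gives a reverse barrier of 46.9 kcal/mol in electronic energy at B3LYP-D3/TZVP in the gas phase (above the product as the data set optimised it on its own).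

Now the verdicts, item by item. On the height: the blind forecast of 44.0 kcal/mol for the barrier in electronic energy at B3LYP-D3/TZVP in the gas phase (above the separate reactants, each as the data set optimised it on its own) came out 12.1 kcal/mol too low. On the carbon-carbon contact: the blind forecast of 2.35 Å for C6-C4 at the transition state came out 0.45 Å too long. On the carbon-oxygen contact: the forecast of 1.95 Å for C7-O8 came out 0.09 Å too short, which counts as a hit. On where the saddle point stands: the blind forecast that the transition state would be central holds: the saddle point is central.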